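`FC(F)(F)[n:3]1[n:4][n:9][c:1](-c2ccccc2)[n:5]1`

Look at the drawing with me and read off the groups on the reacting atoms: a trifluoromethyl group sits on the ring nitrogen N3 and a phenyl group on the ring carbon C1, in `FC(F)(F)[n:3]1[n:4][n:9][c:1](-c2ccccc2)[n:5]1>>FC(F)(F)[N-:3][N+:5]#[C:1]c1ccccc1.[N:4]#[N:9]`. The step drawn here, read from left to right, is a loss of dinitrogen from a 2-substituted tetrazole to a nitrile imine.

What stands on the left? One molecule, a five-membered ring of four nitrogens and one carbon. Walk round it and you meet N3, N4, N9, C1 and N5, and N5 is joined back to N3. N3 has three neighbours: N4, N5 and the carbon of the trifluoromethyl group. C1 also has three: N9, N5 and the phenyl group. N4, N9 and N5 carry no group at all, and no atom on this side bears a formal charge.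

Which bonds are gone on the right? Two bonds break, C1-N9 and N3-N4. Those two cuts take N4 and N9 out of the ring as one unit.

What do you find on the right, then? Two molecules. One is dinitrogen, `[N:4]#[N:9]`, made of N4 and N9, with a triple bond drawn between them. The other is the open chain `FC(F)(F)[N-:3][N+:5]#[C:1]c1ccccc1`. Its N3 holds the trifluoromethyl group and a formal negative charge, and it is joined to N5, which bears a formal positive charge. At the far end of the chain stands C1 with its phenyl group.

And which bonds are new? No two atoms that were apart on the left are joined on the right. What is new is the way two bonds are drawn: C1-N5 and N4-N9 are each a triple bond on the product side.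

By reaction energy is meant the difference between the separate, relaxed molecules of the two sides; the two levels differ in how the energy is computed, not in the structures: the geometries are those of B3LYP-D3(BJ)/def2-SVP; electronic energies in the gas phase are used throughout. For this step the calculation gives a reaction energy of 4.8 kcal/mol at M06-2X/def2-TZVP and of 9.6 kcal/mol at ωB97M-V/def2-TZVP, a shift of +4.8 kcal/mol. For this class (274 counted steps), the shift has a median of +3.6 kcal/mol, eight of ten from +3.0 kcal/mol to +5.4 kcal/mol; this step, one of those counted, lies inside that span. For a further step in this class, the reaction energy at ωB97M-V/def2-TZVP is estimated as the one at M06-2X/def2-TZVP plus 3.6 kcal/mol, usually to within 1.8 kcal/mol (how far that span reaches from its median); the margin tells how well the one level can stand in for the other in this class, not how accurate either is. Worked on this step, 4.8 kcal/mol plus 3.6 kcal/mol makes 8.4 kcal/mol; the calculation at ωB97M-V/def2-TZVP has 9.6 kcal/mol; the two values lie 1.2 kcal/mol apart, inside the margin.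

How often such an estimate holds was counted on some computed cases of the class; for further cases it may hold less often.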